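`C=C[C:5]#[N+:1][O-:8].CC[C:3](C)=[CH2:2]`

Five atoms carry every change in this step: C5, N1 and O8 of `C=C[C:5]#[N+:1][O-:8]`, and C3 and C2 of `CC[C:3](C)=[CH2:2]`. At the saddle point these reacting atoms form a ring of five. What has to happen in it can be read from the drawn structures. C5-C3 forms and O8-C2 forms. C5-N1, drawn triple, becomes a double bond, and C3-C2 drops to a single bond. The result is `C=C[C:5]1=[N:1][O:8][CH2:2][C@:3]1(C)CC`, in which C3 bears a methyl group, an ethyl group, C5 and C2, while the vinyl group stays on C5 and takes no part.

Before any number is accepted, a sceptic asks what it refers to. Where were the structures found, and from which zero is the climb counted? For this text, barriers are counted from the separated molecules; unless something else is named they are given in electronic energy, in the gas phase, at B3LYP-D3(BJ)/def2-SVP. The saddle point and the minima on both sides were optimised at that level; each other level is a single point on those same structures.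

How high is the barrier, then, and how does the answer depend on the level that is asked? Taking the geometry's own level, then the other basis set, then the other two functionals, the barrier in electronic energy above the separated molecules in the gas phase, always with the saddle point and the minima on both sides as optimised at B3LYP-D3(BJ)/def2-SVP, comes to 13.5 kcal/mol at B3LYP-D3(BJ)/def2-SVP, 16.4 kcal/mol at B3LYP-D3(BJ)/def2-TZVP, 14.1 kcal/mol at PBE0-D3(BJ)/def2-SVP and 17.2 kcal/mol at ωB97X-D/def2-SVP.

What does the step release, and is that number tied to the level too? The geometry's own level yields a -40.9 kcal/mol reaction energy in electronic energy between the separate, relaxed molecules of the two sides at B3LYP-D3(BJ)/def2-SVP in the gas phase. With the other basis set the calculation finds a -36.4 kcal/mol reaction energy in electronic energy between the separate, relaxed molecules of the two sides at B3LYP-D3(BJ)/def2-TZVP//B3LYP-D3(BJ)/def2-SVP in the gas phase. The next level in the row has a -47.1 kcal/mol reaction energy in electronic energy between the separate, relaxed molecules of the two sides at PBE0-D3(BJ)/def2-SVP//B3LYP-D3(BJ)/def2-SVP in the gas phase. The remaining one comes out with a -47.5 kcal/mol reaction energy in electronic energy between the separate, relaxed molecules of the two sides at ωB97X-D/def2-SVP//B3LYP-D3(BJ)/def2-SVP in the gas phase.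

What is left to know is how each barrier stands against the one at the geometry's own level. The basis set is taken by itself: in electronic energy in the gas phase, the change from B3LYP-D3(BJ)/def2-SVP to B3LYP-D3(BJ)/def2-TZVP//B3LYP-D3(BJ)/def2-SVP raises the barrier, counted from the separated molecules, by 2.8 kcal/mol. Next, with the basis set kept, in electronic energy in the gas phase, the change from B3LYP-D3(BJ)/def2-SVP to PBE0-D3(BJ)/def2-SVP//B3LYP-D3(BJ)/def2-SVP moves the barrier, counted from the separated molecules, by 0.6 kcal/mol, which counts as about the same. And for the remaining level, in electronic energy in the gas phase, the change from B3LYP-D3(BJ)/def2-SVP to ωB97X-D/def2-SVP//B3LYP-D3(BJ)/def2-SVP raises the barrier, counted from the separated molecules, by 3.7 kcal/mol. Outside that comparison, ωB97M-V/def2-TZVP, which benchmarks usually find more accurate, gives this step a reaction energy of -47.4 kcal/mol on the same geometries.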